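Which bonds change in `C[N:5]([SiH3:4])[C:6](OC1CCC1)=[O:8]>>C/[N:5]=[C:6](\OC1CCC1)[O:8][SiH3:4]`, and what does each side of this step look like?

Si4-O8 has to be made and Si4-N5 has to be broken. The step drawn here, read from left to right, is a 1,3-shift of a silyl group from nitrogen to oxygen.

The reactant is a carbamate. Its nitrogen, N5, has three partners: a methyl group, the silyl group through Si4, and the carbonyl carbon C6. Si4 carries three hydrogens beside N5. C6 is double-bonded to O8 and single-bonded to a second oxygen, and that oxygen bears a cyclobutyl ring, a four-membered carbon ring attached through one of its carbons.

In the product, Si4 is bonded to O8 and carries the same three hydrogens, while N5 has only two partners, the methyl group and C6. N5-C6 rises to a double bond, and C6-O8 drops to a single bond. O8 therefore links Si4 and C6 through two single bonds. C6 has no carbonyl oxygen on this side: it is double-bonded to N5 and single-bonded to two oxygens, O8 with the silyl group and the oxygen with the cyclobutyl ring. Neither molecule carries a formal charge.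

By reaction energy is meant the difference between the reactant and the product, each at its lowest located minimum; the energies are electronic, in the gas phase; one set of geometries, optimised at B3LYP-D3(BJ)/def2-SVP, serves both levels. From B3LYP-D3(BJ)/def2-SVP to ωB97M-V/def2-TZVP this step's reaction energy goes from 13.2 kcal/mol to 11.3 kcal/mol, a shift of -1.9 kcal/mol. In this class, with 198 steps counted, the median shift is -1.7 kcal/mol and eight of ten fall between -2.9 kcal/mol and -1.3 kcal/mol; this step, one of those counted, lies inside that span. For a further step in this class, the reaction energy at ωB97M-V/def2-TZVP is estimated as the one at B3LYP-D3(BJ)/def2-SVP less 1.7 kcal/mol; 1.2 kcal/mol is the margin (how far that span reaches from its median); that margin is on the change of level alone. For this step the rule yields 13.2 kcal/mol less 1.7 kcal/mol, that is 11.5 kcal/mol; the calculation at ωB97M-V/def2-TZVP has 11.3 kcal/mol; the two values lie 0.2 kcal/mol apart, inside the margin.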